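`C[C:3]1(C)[C:2](=O)[O:8][C@@H:4]1c1ccoc1>>C[C:3](C)=[CH:4]c1ccoc1.O=[C:2]=[O:8]`

`C[C:3]1(C)[C:2](=O)[O:8][C@@H:4]1CC#N>>C[C:3](C)=[CH:4]CC#N.O=[C:2]=[O:8]`

Each of the two reactions drawn here, read from left to right, is a loss of carbon dioxide from a beta-lactone ([2+2] cycloreversion to an alkene).

Same in both: the reactant is a beta-lactone, a four-membered ring holding one oxygen and a carbonyl group. Going round the ring: the carbonyl carbon C2, the ring oxygen O8, then C4, then C3, and back to C2. C3 carries two methyl groups. The bond changes are also shared: C3-C2 breaks and C4-O8 breaks, which splits the ring into two fragments. C3-C4 rises to a double bond, and O8-C2 rises to a double bond. Nothing new joins atoms that were apart in the reactant. One product is carbon dioxide, built from C2, O8 and the carbonyl oxygen. The other is an alkene with the two methyl groups on C3 and, on C4, one hydrogen and the group that differs between the reactions. That group sits directly on C4, a reacting atom. In the 3-furyl member it is a furan ring, bonded to C4 through a ring carbon that has no bond to the ring oxygen. In the cyanomethyl member it is a methylene carbon bonded to C4, with a cyano group attached to that methylene.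

The two barriers have the same kind of zero: the reactant at its lowest located minimum; a gap is called only where it is larger than 1.0 kcal/mol; the barriers are given in electronic energy, in the gas phase; each structure is the one optimised at B3LYP-D3(BJ)/def2-SVP, whatever the level of its energy.

At B3LYP-D3(BJ)/def2-SVP one finds a barrier of 32.6 kcal/mol for the 3-furyl member and of 40.6 kcal/mol for the cyanomethyl member: the two lie 8.0 kcal/mol apart, and the 3-furyl member has the lower barrier.

At ωB97M-V/def2-TZVP the calculation gives 39.4 kcal/mol for the 3-furyl member and 45.3 kcal/mol for the cyanomethyl member: the 3-furyl member has the lower barrier, by 5.9 kcal/mol.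

The 3-furyl member's barrier moves by +6.8 kcal/mol from B3LYP-D3(BJ)/def2-SVP to ωB97M-V/def2-TZVP, the cyanomethyl member's by +4.7 kcal/mol; taken as the cyanomethyl member's barrier less the 3-furyl member's, the gap is +8.0 kcal/mol at B3LYP-D3(BJ)/def2-SVP and +5.9 kcal/mol at ωB97M-V/def2-TZVP, a move of 2.1 kcal/mol.

For the 196 pairs counted in this class, which 106 reactions make up, the sizes of the moves have these medians: 6.1 kcal/mol for a barrier, 0.8 kcal/mol for a gap; for eight of ten gaps the move is 2.0 kcal/mol or less; taken over the 151 pairs whose gap is called at B3LYP-D3(BJ)/def2-SVP: the same order at ωB97M-V/def2-TZVP in 119, the other order in 4, too close to call in 28; this pair is among those counted.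

Where a further pair of the class comes in, the gap at ωB97M-V/def2-TZVP is usually found within 2.0 kcal/mol of the gap at B3LYP-D3(BJ)/def2-SVP; against a gap's 0.8 kcal/mol, a barrier's own median move is 6.1 kcal/mol: twice as much or more; these numbers leave aside how near either level comes to the truth.

Here the gap moves by 2.1 kcal/mol, which is beyond the allowance of 2.0 kcal/mol; the 3-furyl member has the lower barrier at B3LYP-D3(BJ)/def2-SVP and at ωB97M-V/def2-TZVP alike: the order holds.

How often such an estimate holds was counted on some computed cases of the class; for further cases it may hold less often.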